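The forecaster saw only the structures, the bonds that change, the level and the medium. Energies and lengths stayed hidden from it. The reaction as drawn is `O=[C:9]1C[NH:7]1.[H]/[N:2]=[CH:1]/[CH3:4]>>O=[C:9]1C[NH:7][CH2:4][CH2:1][NH:2]1`. Partner A is `[H]/[N:2]=[CH:1]/[CH3:4]`, which bears C1, N2, C4 and H4, and partner B is `O=[C:9]1C[NH:7]1`, which bears N7 and C9. Partner B is a ring of three atoms, C9, N7 and one methylene carbon, with an oxygen doubly bonded to C9. Partner A carries a double bond between C1 and N2 and a methyl group on C1, whose carbon is C4. The product is a ring of six atoms. Three bonds form: C1-H4, C4-N7 and N2-C9. Two break: C4-H4 and N7-C9. C1-N2 drops to a single bond.

What can be reasoned from this alone? The forecaster reasoned that N2 would attack the carbonyl carbon C9 as the leading motion. It reasoned that N7-C9 would give way as that contact tightened. The forecaster expected N7 then to reach for C4, which could accept the bond only by shedding H4 to C1. The forecaster mistook the methyl group, which is α to the C=N bond, for an unactivated one, and judged the hydrogen shift from that group to be the costly part. It expected the opening of the three-membered ring to give a strong push the other way. From these two opposing pulls the forecaster inferred a single figure for the barrier. The forecaster expected N2-C9 to be already short at the transition state. It expected C4-H4 to be stretched with the hydrogen partly across. The forecaster concluded that bond changes spread over many atoms should give a central transition state.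

Each of these claims needs a number behind it: an energy, two lengths and a measure of how far the bonds have come. What has to be fixed before any number is read? The level is B3LYP-D3(BJ)/def2-SVP in the gas phase and the energies are given in electronic energy, unless something else is named; a barrier is counted from the separated molecules. Is there a true saddle point for all this motion? The optimised structure has a single imaginary frequency of 1269i cm-1, and the path has a single stage. Which bonds carry that motion? Of the stretching of the several forming and breaking bonds in the imaginary mode, C4-H4 makes up 52%. Of the stretching of the several forming and breaking bonds in the imaginary mode, C1-H4 makes up 42%.

How close has N2 come to C9? The calculation has N2-C9 measuring 1.37 Å at the product end of the path and N2-C9 measuring 1.62 Å at the transition state. The forecast of 1.85 Å for N2-C9 was 0.23 Å too long.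

And the hydrogen on its way from C4? The methyl carbon starts with C4-H4 measuring 1.10 Å at the reactant end of the path, and the saddle point shows C4-H4 measuring 1.44 Å at the transition state. The forecast of 1.30 Å for C4-H4 was 0.14 Å too short. At the receiving carbon there is C1-H4 measuring 1.36 Å. The two bonds at N7 remain: the saddle point has C4-N7 measuring 2.19 Å and N7-C9 measuring 1.58 Å.

Lengths alone leave open how far each bond has come, and for that a scale is needed. The bond orders are of Wiberg's kind, in the IAO basis and the charges are IAO charges. N2-C9 has made 58% of its change in bond order at the transition state, and C4-H4 has made 60% of its change in bond order. C4-N7 has made 28% of its change in bond order, and N7-C9 has made 37% of its change in bond order. As for the sequence, along the path N2-C9 changes before C4-N7. Does charge pass between the partners? Partner A has given up 0.35 e of charge at the transition state, and partner B has taken up 0.35 e of charge at the transition state. What of the whole structure? The several forming and breaking bonds have made 46% of their change in bond order on average at the transition state, and the structure has a synchronicity of 0.85 at the transition state. The blind forecast that the transition state would be central holds: this is a central transition state.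

That leaves the energy. How high is the climb? The calculation has a barrier of 68.2 kcal/mol in electronic energy above the separated molecules at M06-2X/def2-TZVP//B3LYP-D3(BJ)/def2-SVP in the gas phase. Next comes a barrier of 68.3 kcal/mol in electronic energy above the separated molecules at ωB97M-V/def2-TZVP//B3LYP-D3(BJ)/def2-SVP in the gas phase. What do the two partners pay, and what do they get back? The 71.2 kcal/mol of electronic energy to distort partner A, the 34.7 kcal/mol of electronic energy to distort partner B and the electronic interaction energy of -41.1 kcal/mol between them add up to the barrier of 64.8 kcal/mol in electronic energy above the separated molecules at B3LYP-D3(BJ)/def2-SVP in the gas phase. The blind forecast of 45.0 kcal/mol for the barrier in electronic energy above the separated molecules at B3LYP-D3(BJ)/def2-SVP in the gas phase was 19.8 kcal/mol too low.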